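Which carbon of the alkyne bonds to which end of the other molecule here, and how high is the barrier on each path?

Let us begin with what the drawings show. The first molecule is `CC/[CH:9]=[N+:1](/C)[CH2-:3]`. Its reacting chain runs C3, N1, C9. C3 is a methylene end with no substituent and bears the negative formal charge as drawn. N1 carries a methyl group and the positive formal charge, and it is double-bonded to C9. C9 carries an ethyl group and one hydrogen. The second molecule is `CS[C:5]#[C:7]C`. Its triple bond joins C5 and C7; C5 carries the methylthio group and C7 carries a methyl group.

So each molecule has two different ends, and the ends of one can meet the ends of the other in two ways. One way is the path called methylthio-bearing carbon at unsubstituted carbon: `CC/[CH:9]=[N+:1](/C)[CH2-:3].CS[C:5]#[C:7]C>>CC[C@H:9]1[N:1](C)[CH2:3][C:5](SC)=[C:7]1C`. Here C9-C7 forms and C3-C5 forms, and the product is `CC[C@@H]1C(C)=C(SC)CN1C`. The other way is the path called methylthio-bearing carbon at substituted carbon: `CC/[CH:9]=[N+:1](/C)[CH2-:3].CS[C:5]#[C:7]C>>CC[C@@H:9]1[N:1](C)[CH2:3][C:7](C)=[C:5]1SC`. Here C9-C5 forms and C3-C7 forms, and the product is `CC[C@H:9]1[C:5](SC)=[C:7](C)[CH2:3][N:1]1C`. Both products hold a ring of five atoms: C9, N1, C3 and the two alkyne carbons, with C5 and C7 joined by a double bond inside it.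

What would one expect from these structures alone? The forecaster reasoned that the ethyl group would push electron density into C9 and make that end the stronger nucleophile, which is probably mistaken, as an alkyl group tends to shift that density to the unsubstituted end, C3. It reasoned, mistakenly, that sulfur would push electron density onto C5 and leave C7 as the site best able to accept a nucleophile; donation from sulfur in fact makes the far carbon, C7, the nucleophilic end. It argued that sulfur should also ease any negative charge gathering on C5. It thought that a methylthio group on the carbon bonding to C9 would force the two larger substituents toward each other. The forecaster expected that the path joining C9 to C7 and C3 to C5 would have the lower barrier, with these arguments acting together.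

Unless something else is named, an energy here is an electronic energy at ωB97M-V/def2-TZVP on geometries from B3LYP-D3(BJ)/def2-SVP in the gas phase and a barrier is counted from the separated molecules. The blind forecast that the methylthio-bearing carbon at unsubstituted carbon path would have the lower barrier does not hold: the barrier in electronic energy above the separated molecules at ωB97M-V/def2-TZVP//B3LYP-D3(BJ)/def2-SVP in the gas phase on the methylthio-bearing carbon at unsubstituted carbon path, 0.4 kcal/mol, and that on the methylthio-bearing carbon at substituted carbon path, -0.1 kcal/mol, are about the same. Set side by side, the barrier in electronic energy above the separated molecules at ωB97M-V/def2-TZVP//B3LYP-D3(BJ)/def2-SVP in the gas phase of the methylthio-bearing carbon at substituted carbon path and that of the methylthio-bearing carbon at unsubstituted carbon path lie 0.5 kcal/mol apart, which counts as about the same. The methylthio-bearing carbon at substituted carbon path and the methylthio-bearing carbon at unsubstituted carbon path lie too close to name a winner.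

How do the two transition states look, then? Both hold the reacting atoms in a ring of five. A word on terms before we go through the bonds: by bond order is meant the Wiberg bond order in the IAO basis, by charge the IAO charge, at B3LYP-D3(BJ)/def2-SVP.

Take the pairing of C5 with C3 now, where the new bonds are C9-C7 and C3-C5. In the optimised structure, C3-C5 at the transition state of the methylthio-bearing carbon at unsubstituted carbon path, 2.58 Å, is longer than C9-C7, 2.46 Å. C9-C7 and C3-C5 are about equally far along at the transition state of the methylthio-bearing carbon at unsubstituted carbon path.

Now the pairing of C5 with C9, where the new bonds are C9-C5 and C3-C7. Here C9-C5 at the transition state of the methylthio-bearing carbon at substituted carbon path, 2.58 Å, is longer than C3-C7, 2.46 Å. C3-C7 and C9-C5 are about equally far along at the transition state of the methylthio-bearing carbon at substituted carbon path.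

Where on the path do these saddle points stand? The transition state is early in both paths. Turning to the two end carbons of the nitrogen chain, the two paths are about the same in the charge on C9 and the charge on C3, all at the transition state.

What of the two products? The reaction energy in electronic energy between the separate, relaxed molecules of the two sides at ωB97M-V/def2-TZVP//B3LYP-D3(BJ)/def2-SVP in the gas phase on the methylthio-bearing carbon at unsubstituted carbon path, -86.4 kcal/mol, and that on the methylthio-bearing carbon at substituted carbon path, -86.7 kcal/mol, are about the same.

One more comparison of barriers remains. The barrier in electronic energy above the separated molecules at B3LYP-D3(BJ)/def2-SVP in the gas phase on the methylthio-bearing carbon at unsubstituted carbon path, -3.0 kcal/mol, and that on the methylthio-bearing carbon at substituted carbon path, -3.5 kcal/mol, are about the same.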